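The forecaster could see the structures, the bonds that change, the level and the medium, and it could see no number of the calculation. The structures are these: `c1ccc([N+:1](=[CH2:7])[O-:8])cc1.C/[CH:2]=[CH:3]\CC#N>>C[C@@H:2]1[CH2:7][N:1](c2ccccc2)[O:8][C@@H:3]1CC#N`. The step drawn here, read from left to right, is a 1,3-dipolar cycloaddition of a nitrone to an alkene. Partner A is `[CH2:7]=[N+:1]([O-:8])c1ccccc1`, which bears N1, C7 and O8, and partner B is `C/[CH:2]=[CH:3]\CC#N`, which bears C2 and C3.

In partner A the nitrogen N1 bears a phenyl group, the oxygen O8 and a double bond to C7, a methylene end. N1 carries the positive formal charge and O8 the negative one. In partner B the double bond between C2 and C3 is drawn cis, with a methyl group on C2 and, on C3, a methylene link to the cyano group. Two bonds form, C7-C2 and O8-C3, so a ring of five atoms closes, running through N1, C7, C2, C3 and O8. In the drawing C7-N1 drops to a single bond, and C2-C3 drops to a single bond as well.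

The forecaster argued that the loss of conjugation in the nitrone and the pyramidalization of the alkene carbons would make up the barrier. It judged that neither end of the alkene would be strongly polarized. It reasoned that the lack of activation in the alkene and the need to distort the nitrone would push the barrier up. The forecaster reasoned that an unsubstituted C7 would let the carbon-carbon bond be the more advanced of the two, with the carbon-oxygen bond somewhat behind it. The forecaster expected a central transition state roughly midway along the path. It guessed a length for each forming bond and a barrier height counted from the weakly bound complex.

The calculation starts from the frontier orbitals of the separate partners. Partner A has the HOMO of partner A at -6.2 eV at B3LYP-D3(BJ)/def2-SVP and the LUMO of partner A at -1.6 eV at B3LYP-D3(BJ)/def2-SVP. Partner B has the HOMO of partner B at -7.4 eV at B3LYP-D3(BJ)/def2-SVP and the LUMO of partner B at -0.2 eV at B3LYP-D3(BJ)/def2-SVP. For the two possible pairings of these orbitals, the gap from the HOMO of partner A to the LUMO of partner B at B3LYP-D3(BJ)/def2-SVP, 5.9 eV, and the gap from the HOMO of partner B to the LUMO of partner A at B3LYP-D3(BJ)/def2-SVP, 5.8 eV, are about the same.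

Energies come next. The setting, unless another is named: electronic energy, ωB97M-V/def2-TZVP//B3LYP-D3(BJ)/def2-SVP, the gas phase, with a barrier measured from the complex of the two partners. How high is the climb to the saddle point? The calculation gives a barrier of 14.5 kcal/mol in electronic energy above the complex of the two partners at ωB97M-V/def2-TZVP//B3LYP-D3(BJ)/def2-SVP in the gas phase. The blind forecast of 17.5 kcal/mol for the barrier in electronic energy above the complex of the two partners at ωB97M-V/def2-TZVP//B3LYP-D3(BJ)/def2-SVP in the gas phase came out 3.0 kcal/mol too high. Beyond the saddle point lies the ring, with a reaction energy that comes to -33.6 kcal/mol in electronic energy between the minima at the two ends of the path at ωB97M-V/def2-TZVP//B3LYP-D3(BJ)/def2-SVP in the gas phase.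

The geometry of the saddle point comes into view through the two new bonds. The optimised structure has C7-C2 at 2.18 Å at the transition state. The forecast of 2.16 Å for C7-C2 came out 0.02 Å too short, which counts as a hit. For the other new bond the same structure has O8-C3 at 2.20 Å. The forecast of 2.28 Å for O8-C3 came out 0.08 Å too long, which counts as a hit. The finished ring has C7-C2 at 1.54 Å at the product end of the path and O8-C3 at 1.45 Å.

Electronic structure gives the second view of the same point. The bond orders are of Wiberg's kind, in the IAO basis and the charges are IAO charges, at B3LYP-D3(BJ)/def2-SVP. Along the path the bonds change in one stage. The new bonds show a bond order of 0.37 for C7-C2 at the transition state and a bond order of 0.29 for O8-C3. The bonds inside the two partners stand at a bond order of 1.35 for C7-N1, a bond order of 1.53 for C2-C3 and a bond order of 1.22 for N1-O8. Between the partners, partner A has taken up 0.03 e of charge at the transition state, and partner B has given up 0.03 e of charge at the transition state. At the oxygen the path opens with O8 with a charge of -0.51 e at the reactant end of the path and comes to O8 with a charge of -0.46 e at the transition state. Its carbon partner opens with C3 with a charge of -0.15 e at the reactant end of the path and comes to C3 with a charge of -0.07 e at the transition state.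

How far along the path does the saddle point stand? C7-C2 stands at 38% of its change in bond order, and O8-C3 stands at 31% of its change in bond order. The two forming bonds have made 35% of their change in bond order on average, with a synchronicity of 0.89 at the transition state. The blind forecast that the transition state would be central does not hold: the transition state is early.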